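`C[CH:3]=[CH2:6].C[C:4](=O)[O:9]O`

Start with what you can read off the drawing. In propene, C3 carries a methyl group and is double-bonded to C6, a methylene end. In the peracid, C4 is a carbonyl carbon that carries a methyl group and the peroxy oxygen O9, and O9 is bonded to a second oxygen that bears the hydrogen. The reaction as drawn is `C[CH:3]=[CH2:6].C[C:4](=O)[O:9]O>>C[C:4](=O)[CH2:6][CH:3](C)[O:9]O`.

What has to happen? Take a pencil and compare the two sides atom by atom. C4-C6 forms and O9-C3 forms, which makes two new bonds. C4-O9 breaks, and C3-C6 drops to a single bond. Where do the two ends of the broken bond go? C4 now sits on C6 as the carbonyl carbon of a ketone, and O9 sits on C3 as part of a hydroperoxide. Notice what stays put: each methyl group stays on its carbon, the carbonyl oxygen stays on C4, and the second oxygen stays on O9. At the transition state the reacting atoms form a ring of four atoms.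

So what should you look for? The forecaster reasoned that this four-centre insertion would be costly. It argued that the new bonds would have to grow out of the ends of a bond that was itself stretching, with poor overlap. It thought that the carbonyl carbon C4 would be the natural site of attack for the alkene. The forecaster reasoned that attack by C6 on C4 would place developing positive character on C3, where the methyl group should help. It argued that attack of O9 on C3 would leave that character on the primary C6. It concluded that C4-C6 would form ahead of O9-C3. The forecaster pictured one barrier with a path in two stages, carbon-carbon bonding and then oxygen migration. The forecaster judged that so much bond reorganisation would make the transition state central.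

You now have three questions to carry along the path: how high is the barrier, where does the transition state lie, and do the bonds change together or one after the other? The level is B3LYP-D3(BJ)/def2-SVP in the gas phase and the energies are given in electronic energy, unless something else is named; a barrier is counted from the complex of the two partners. By bond order is meant the Wiberg bond order in the IAO basis.

Where does the transition state lie? The transition state comes at 37% of the stretch of the path in which the bonds change. Stop there and look at the two bonds being made and the one being broken. 37% into the stretch of the path in which the bonds change, the electronic energy at B3LYP-D3(BJ)/def2-SVP in the gas phase stands at 49.9 kcal/mol above the complex of the two partners; C4-C6 is 1.87 Å long (bond order 0.53), O9-C3 is 2.06 Å long (0.27), C4-O9 is 1.63 Å long (0.63).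

How high is that summit? The calculation arrives at a barrier of 49.9 kcal/mol in electronic energy above the complex of the two partners at B3LYP-D3(BJ)/def2-SVP in the gas phase. Right beside it stands a barrier of 53.1 kcal/mol in electronic energy above the complex of the two partners at ωB97M-V/def2-TZVP//B3LYP-D3(BJ)/def2-SVP in the gas phase. On the height, the blind forecast of 45.0 kcal/mol for the barrier in electronic energy above the complex of the two partners at B3LYP-D3(BJ)/def2-SVP in the gas phase came out 4.9 kcal/mol too low.

How far has each new bond come at this summit? At the transition state, C4-C6 is further along than O9-C3. The blind forecast that the transition state would be central holds: judged by how far the bond changes have come, the transition state is central.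

Do the bonds change together or one after the other? Follow each of them along the stretch. C4-C6 is half changed at 35% of the stretch of the path in which the bonds change; C4-O9 is half changed at 45% of that stretch; O9-C3 is half changed at 48% of that stretch. The blind forecast that the path would run in two stages does not hold: along the path the bonds change in one stage. As for the sequence of the two new bonds, the forecast that C4-C6 would change before O9-C3 along the path has the numbers leaning in its favour: they put C4-C6 ahead, though not by enough on every measure for a firm call.

What do C4-C6, O9-C3 and C4-O9 look like close to the end of that stretch? 98% into the stretch of the path in which the bonds change, the electronic energy at B3LYP-D3(BJ)/def2-SVP in the gas phase stands at 3.8 kcal/mol above the complex of the two partners; C4-C6 is 1.53 Å long (bond order 0.96), O9-C3 is 1.46 Å long (0.91), C4-O9 is 2.20 Å long (0.09). The point at 98% of that stretch is not the path's end: its energy stands 10.7 kcal/mol above the minimum at the product end of the path. The calculation gives a reaction energy in electronic energy between the minima at the two ends of the path at B3LYP-D3(BJ)/def2-SVP in the gas phase that comes to -6.9 kcal/mol.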